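Question: methylketene closes a four-membered lactone ring with an acid whose carbonyl carbon bears either a second hydroxy group or an amino group; what does this one change do to the barrier and to the transition state?

Start from the structures as drawn. The hydroxy reaction is `C[CH:8]=[C:6]=O.O[C:1](O)=[O:9]>>C[CH:8]1[C:6](=O)[O:9][C:1]1(O)O`, and the amino reaction is `C[CH:8]=[C:6]=O.N[C:1](O)=[O:9]>>C[C@H:8]1[C:6](=O)[O:9][C@@:1]1(N)O`. The ketene `C[CH:8]=[C:6]=O` is common to the two reactions. Its methyl group sits on C8, and C6 bears the ketene oxygen. In the acid partner, C1 is doubly bonded to O9 and bears one hydroxy group in each member. The remaining group on C1 is what varies. It therefore sits directly on an atom that gains a bond, and next to O9. Two bonds form: C8-C1 forms, and C6-O9 forms. The reacting atoms make a ring of four atoms at the transition state.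

The forecaster reasoned that the ketene would act as the nucleophile through C8 and that C1 would have to accept it. It reasoned that an amino group should push electron density into the carbonyl group to a greater degree than a hydroxy group would. The forecaster thought that this delocalisation would have to be given up as C1 turns tetrahedral. It thought that the better nucleophilic character of O9 toward C6 in the amino member would count for less. The forecaster expected the hydroxy member to have the lower barrier, by a clear margin.

For the energies, the level is ωB97M-V/def2-TZVP//B3LYP-D3(BJ)/def2-SVP in the gas phase and the energies are given in electronic energy, unless something else is named; a barrier is counted from the complex of the two partners. On the order of the two barriers, the blind forecast that the hydroxy member would have the lower barrier does not hold: the barrier in electronic energy above the complex of the two partners at ωB97M-V/def2-TZVP//B3LYP-D3(BJ)/def2-SVP in the gas phase for the hydroxy member, 39.7 kcal/mol, is higher than that for the amino member, 37.9 kcal/mol. In the calculation, the barrier in electronic energy above the complex of the two partners at ωB97M-V/def2-TZVP//B3LYP-D3(BJ)/def2-SVP in the gas phase of the hydroxy member lies 1.8 kcal/mol above that of the amino member. As to the size of the gap, the blind forecast of 3.0 kcal/mol for the gap by which the hydroxy member would lie below the other, both barriers taken in electronic energy above the complex of the two partners at ωB97M-V/def2-TZVP//B3LYP-D3(BJ)/def2-SVP in the gas phase, came out 4.8 kcal/mol too large.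

Now the transition states. The varied group stands on C1. The bond to ask about next is C8-C1, and here the two members are about the same in the C8-C1 distance and the synchronicity, all at the transition state. The other new bond starts at O9, the neighbour of C1, and for it C6-O9 at the transition state of the amino member, 1.53 Å, is shorter than that bond at the transition state of the hydroxy member, 1.61 Å. For how far the bonds have come, bond orders are Wiberg bond orders in the IAO basis, at B3LYP-D3(BJ)/def2-SVP. In the optimised saddle points, the two forming bonds have made 47% of their change in bond order on average at the transition state of the hydroxy member, and the two forming bonds have made 52% of their change in bond order on average at the transition state of the amino member. Within the amino member, at the transition state of the amino member, C8-C1 is less advanced than C6-O9. On the position along the path, the transition state is central in both members. At the ends of the path, the reaction energy in electronic energy between the minima at the two ends of the path at ωB97M-V/def2-TZVP//B3LYP-D3(BJ)/def2-SVP in the gas phase for the amino member, -0.4 kcal/mol, is higher than that for the hydroxy member, -5.2 kcal/mol.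

Which distance at the transition state goes along with the barrier in this pair?

In this pair the lower barrier in electronic energy above the complex of the two partners at ωB97M-V/def2-TZVP//B3LYP-D3(BJ)/def2-SVP in the gas phase goes with the shorter C6-O9 distance at the transition state.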